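The reaction `[CH:5]#[N+:2][O-:7].C[C:3](C)=[S:4]>>C[C:3]1(C)[O:7][N:2]=[CH:5][S:4]1` has to make two new bonds, C5-S4 and O7-C3. S4-C3 drops to a single bond, and C5-N2 drops from a triple to a double bond. The step drawn here, read from left to right, is a 1,3-dipolar cycloaddition of a nitrile oxide to a thiocarbonyl group. The left side holds two molecules. One is the parent nitrile oxide `[CH:5]#[N+:2][O-:7]`: C5 bears a single hydrogen, N2 carries a formal positive charge and O7 a formal negative charge. The other is thioacetone, `C[C:3](C)=[S:4]`: C3 bears two methyl groups besides S4, and S4 is bonded to no other atom. The right side holds one molecule, `C[C:3]1(C)[O:7][N:2]=[CH:5][S:4]1`, a neutral five-membered ring that runs C3, O7, N2, C5, S4. In it, C3 bears O7, S4 and both methyl groups, and C5 bears S4, N2 and its hydrogen. The comparison is of electronic energies in the gas phase; reaction energies are differences between the separate, relaxed molecules of the two sides; the two levels differ in how the energy is computed, not in the structures: the geometries are those of B3LYP-D3(BJ)/def2-SVP. From B3LYP-D3(BJ)/def2-SVP to B3LYP-D3(BJ)/def2-TZVP this step's reaction energy goes from -40.7 kcal/mol to -38.7 kcal/mol; that is a shift of +2.0 kcal/mol. Among the 71 steps counted for this class, the median shift is +2.3 kcal/mol and eight of ten fall between +1.0 kcal/mol and +3.2 kcal/mol; this step is among those counted and lies inside that span. For a further step in this class, the reaction energy at B3LYP-D3(BJ)/def2-TZVP is estimated as the one at B3LYP-D3(BJ)/def2-SVP plus 2.3 kcal/mol, usually to within 1.3 kcal/mol, that span's farthest reach from its median; such a margin covers the move from one level to the other and says nothing of the error left at the second. Applied to this step, the rule turns -40.7 kcal/mol into -38.4 kcal/mol (plus 2.3 kcal/mol); at B3LYP-D3(BJ)/def2-TZVP the calculation gives -38.7 kcal/mol, a gap of 0.3 kcal/mol, inside the margin.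

How often such an estimate holds was counted on some computed cases of the class; for further cases it may hold less often.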